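This case is best taken up at the reactant end of the path, where no bond has started to change and the lactone is intact. The step as drawn is `COc1cccc([C@:9]2(C(F)(F)F)[CH2:8][C:7](=O)[O:3]2)c1>>COc1cccc([C:9](C(F)(F)F)=[CH2:8])c1.O=[C:7]=[O:3]`. The step drawn here, read from left to right, is a loss of carbon dioxide from a beta-lactone ([2+2] cycloreversion to an alkene).

The reactant, `COc1cccc([C@:9]2(C(F)(F)F)[CH2:8][C:7](=O)[O:3]2)c1`, holds a four-membered lactone ring of three carbon atoms and one oxygen atom, and apart from it a six-membered benzene ring. Going round the lactone ring, C9 is bonded to C8, C8 to C7, C7 to O3, and O3 back to C9. C7 is the carbonyl carbon: besides C8 and O3 it carries the carbonyl oxygen and nothing else. C8 is a methylene carbon, with two hydrogens and no other group. C9 is the substituted corner of the ring. Besides C8 and O3 it bears a trifluoromethyl group and the benzene ring, which in turn has a methoxy group meta to C9. These four substituents differ, and the structure as drawn gives C9 a defined configuration.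

Two bonds of the lactone ring break in this step, and they are opposite edges of it: C8-C7 breaks, and C9-O3 breaks. The other two edges survive, and each gains a bond order: C8-C9 rises to a double bond, and O3-C7 rises to a double bond. No new connection between atoms appears anywhere, so the one molecule becomes two. What the two drawn ends can give is the list of bonds that change and the groups around them. How far each change has come at the saddle point cannot be read from them.

One fragment is carbon dioxide, `O=[C:7]=[O:3]`, in which C7 holds O3 and the former carbonyl oxygen. The other is the alkene `[CH2:8]=[C:9](c1cccc(OC)c1)C(F)(F)F`. In it C9 keeps the trifluoromethyl group and the methoxy-bearing benzene ring, and is no longer a stereocentre, while C8 is a terminal methylene end.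

Energies are electronic, at B3LYP-D3(BJ)/def2-SVP in the gas phase, counted from the minimum at the reactant end of the path; how far a bond has come means the share made of its change in Wiberg bond order between the path's two ends. 36.8 kcal/mol is the barrier, -14.7 kcal/mol the reaction energy. The saddle point in numbers: C8-C7 1.72 Å (bond order 0.63) and C9-O3 2.25 Å (bond order 0.15). 58%: so far, on the mean, the two breaking bonds have come at the saddle point; over 142 steps of the class, computed alike, the median is 59%, and the middle eight tenths run from 57% to 60%: this step lies at the lower edge of that span, within a point of its end. Cut in two at their median reaction energy, -14.7 kcal/mol, these steps stand so: the more downhill half has its saddle points at a median of 59%, the other half at 59%: within a point of each other: in this class the two halves do not part; this step is of the more downhill half. Three classes computed alike, in the order of their median reaction energies, each with that median and with the median of how far the bonds have come at its saddle points: a 1,3-dipolar cycloaddition of an azomethine ylide to an alkene, 258 steps: -43.0 kcal/mol, 27%; this step's class, 142 steps: -14.7 kcal/mol, 59%; a Diels-Alder reaction of an azine with an alkene, 210 steps: -7.0 kcal/mol, 42%. Of every 100 steps of this step's class 0 have the bond in C8-C7's place further along at the saddle point, 98 the one in C9-O3's place, and in 2 the two are level or no call can be made; in this step C9-O3 is the further along. On a next step of this step's class allow for 2 points to either side of the class's median: eight of ten or more of its steps lie within that. This step's barrier is better taken from ωB97M-V/def2-TZVP, which on the same geometries gives 45.4 kcal/mol. At ωB97M-V/def2-TZVP the median reaction energy for the 1,3-dipolar cycloaddition of an azomethine ylide to an alkene would be about -52 kcal/mol in place of -43.0 kcal/mol. At ωB97M-V/def2-TZVP the median reaction energy for the Diels-Alder reaction of an azine with an alkene would be about -13 kcal/mol in place of -7.0 kcal/mol.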